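Look at the molecule as drawn before you think about any energy. The reactant is `C/C=N/C(C)C(=O)O`, and with labels on the reacting atoms it reads `C/[CH:6]=[N:5]/[CH:8](C)[C:9](=O)O`. C6 is the imine carbon. It carries a methyl group and the hydrogen H6, and it is doubly bonded to N5. On the other side of N5 sits C8, which bears a methyl group, a hydrogen of its own and the carboxylic acid group whose carbon is C9.

What must happen? The products are `C[C-:6]=[N+:5]=[CH:8]C` and `O=[CH:9]O`. C8-C9 breaks, so the acid carbon leaves the chain. C6-H6 breaks as well. C9-H6 forms, and that gives the departing fragment its new hydrogen. What remains has a formal negative charge on C6 and a formal positive charge on N5.

Now, what would you expect with only these structures in front of you? A forecaster who saw no number reasoned that the hydrogen has to cross a small cyclic arrangement of the moving atoms. It judged that arrangement poorly suited to a smooth shift, and it thought that a charged dipole beside a neutral acid should lie high in energy. From this the forecaster concluded that the step should be strongly uphill and that its barrier should exceed typical pericyclic values. On the sequence, the forecaster argued that stretching C8-C9 should push electron density onto C9 and ready it to accept H6. It expected the deficiency at C8 to be relayed through N5 to C6, so that C6-H6 would weaken afterwards. The hydrogen transfer should therefore trail the carbon-carbon cleavage. The forecaster pictured one saddle close to the product side, and it expected a path in two stages: cleavage, then the hydrogen relay.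

Let us walk the path. Two conventions come before anything else. On energies, energies are given in electronic energy at B3LYP-D3(BJ)/def2-SVP in the gas phase, unless something else is named, and a barrier is counted from the minimum at the reactant end of the path. On the electronic quantities, the bond orders are of Wiberg's kind, in the IAO basis and the charges are IAO charges.

Where is the top of the path, and where do the three bonds stand there? Keep your eye on H6 between its two carbons and on the gap between C8 and C9: 47% into the stretch of the path in which the bonds change, the electronic energy at B3LYP-D3(BJ)/def2-SVP in the gas phase stands at 73.5 kcal/mol above the minimum at the reactant end of the path; C9-H6 is 1.28 Å long (bond order 0.60), C6-H6 is 1.57 Å long (0.32), C8-C9 is 2.17 Å long (0.34). Counted as the step's cost, the calculation gives a 73.5 kcal/mol barrier in electronic energy above the minimum at the reactant end of the path at B3LYP-D3(BJ)/def2-SVP in the gas phase. Beside it stands a 79.9 kcal/mol barrier in electronic energy above the minimum at the reactant end of the path at ωB97M-V/def2-TZVP//B3LYP-D3(BJ)/def2-SVP in the gas phase. As for the height, the blind forecast of 50.0 kcal/mol for the barrier in electronic energy above the minimum at the reactant end of the path at B3LYP-D3(BJ)/def2-SVP in the gas phase was 23.5 kcal/mol too low.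

How does the saddle sit among the bond changes? The blind forecast that the transition state would be late holds: judged by how far the bond changes have come, the transition state is late.

Which bond goes ahead of which? Regarding the sequence, the forecast that C8-C9 would change before C6-H6 along the path stays open: the calculation does not settle it. The forecast that the path would run in two stages does not hold: along the path the bonds change in one stage.

Finally, go to the product end and look at the same three distances once the acid fragment has its hydrogen and has moved off from C8: 99% into the stretch of the path in which the bonds change, the electronic energy at B3LYP-D3(BJ)/def2-SVP in the gas phase stands at 59.9 kcal/mol above the minimum at the reactant end of the path; C9-H6 is 1.12 Å long (bond order 0.85), C6-H6 is 2.04 Å long (0.06), C8-C9 is 2.70 Å long (0.04).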